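`COC[N:4]=[N+:9]=[N-:2].c1coc(C[C:8]#[CH:6])n1>>COC[n:4]1[n:9][n:2][cH:6][c:8]1Cc1ncco1`

`COC[N:4]=[N+:9]=[N-:2].FC(F)(F)OC[C:8]#[CH:6]>>COC[n:4]1[n:9][n:2][cH:6][c:8]1COC(F)(F)F`

Each of the two reactions drawn here, read from left to right, is a 1,3-dipolar cycloaddition of an azide to an alkyne.

The single change between the two structures is the group on the side chain of the alkyne. The oxazol-2-yl member carries an oxazole ring there, joined through the ring carbon between its oxygen and its nitrogen. The trifluoromethoxy member carries an oxygen that bears a carbon with three fluorines. The azide is the same in both: methoxymethyl azide, a chain of three nitrogens in which N4 holds the methoxymethyl group, N9 is the middle nitrogen and N2 is the free end. Each alkyne is terminal: C6 carries a hydrogen and C8 carries a methylene carbon. The changed group stands on that methylene, so one carbon separates the group from C8, and the group itself is on neither reacting carbon. In both reactions N4-C8 forms and N2-C6 forms, and no bond breaks. Each product is a triazole, a ring of five atoms. The ring runs N4, N9, N2, C6, C8, with the methoxymethyl group on N4, the hydrogen on C6, and on C8 the methylene with the changed group.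

The geometries come from B3LYP-D3(BJ)/def2-SVP for both levels; two barriers that lie 1.0 kcal/mol or less apart count as too close to call; for either member a barrier is the height above the separated molecules; all barriers here are electronic energies in the gas phase.

For the oxazol-2-yl member the barrier at B3LYP/def2-SVP is 19.3 kcal/mol, for the trifluoromethoxy member it is 16.9 kcal/mol: the trifluoromethoxy member has the lower one, by 2.4 kcal/mol.

At B3LYP-D3(BJ)/def2-SVP, the oxazol-2-yl member has a barrier of 10.5 kcal/mol and the trifluoromethoxy member one of 9.5 kcal/mol: the two lie 1.0 kcal/mol apart, too close to call.

The barriers move by -8.8 kcal/mol for the oxazol-2-yl member and by -7.4 kcal/mol for the trifluoromethoxy member between B3LYP/def2-SVP and B3LYP-D3(BJ)/def2-SVP; the gap, the trifluoromethoxy member's barrier less the oxazol-2-yl member's, goes from -2.4 kcal/mol to -1.0 kcal/mol: a move of 1.4 kcal/mol.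

Over 420 counted pairs, made of 327 reactions of this class, by size, the median move is 6.4 kcal/mol for a barrier and 0.6 kcal/mol for a gap, and eight gaps of ten move by 1.4 kcal/mol or less; where the gap is called at B3LYP/def2-SVP, in 213 pairs, the order holds at B3LYP-D3(BJ)/def2-SVP in 163, turns in 7 and is too close to call in 43; this pair is among those counted.

Turning to a further pair of the class, the gap at B3LYP-D3(BJ)/def2-SVP is estimated as the gap at B3LYP/def2-SVP, plus or minus 1.4 kcal/mol in eight cases of ten; a barrier by itself moves by 6.4 kcal/mol in the median, at least twice as far as a gap (0.6 kcal/mol); these numbers are on the change of level alone, not on how true either level is.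

With 1.4 kcal/mol, the move of this pair's gap lies within the 1.4 kcal/mol that eight of ten keep; and the order that is called at B3LYP/def2-SVP cannot be called at B3LYP-D3(BJ)/def2-SVP.

How often such an estimate holds was counted on some computed cases of the class; for further cases it may hold less often.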